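Student: If somebody sees only the drawn structures of this rearrangement, how near can they come to its saddle point and its barrier?

Let us begin with what the forecaster could see, and what not. It had the reactant `[H]/N=[C:8](\C)[C:5](=O)[N:2]=[C:4]=N` and the product `[H]/N=[C:4]([N:2]=[C:5]=O)\[C:8](C)=N\[H]`, the list of bonds that change, and the method to be used. It had no geometry, no energy and no bond order from any calculation.

The drawings say this much to anyone. In the reactant C8, which bears a methyl group and an imine nitrogen, is bonded to the carbonyl carbon C5. C5 is bonded to N2, and N2 is bonded to C4. In the product C8 is bonded to C4, the C4-N2 double bond has become single, and C5 stands between N2 and its oxygen with a double bond to each. Between the two drawings C8-C5 breaks and C4-C8 forms. The reacting atoms C8, C5, N2 and C4 make up a ring of four atoms at the transition state.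

Now the forecast. The forecaster pictured C8 as partly bonded to both C5 and C4 at the saddle point, with N2 as the bridge between them. It reasoned that a four-centre shift of this kind should be costly. It thought that the trigonal migrating carbon could use its own pi system on both termini at once, and that this would soften the cost. The forecaster argued that the neighbouring cumulated group should weaken the carbon-carbon bond that breaks. It expected the two sides to differ only slightly in energy, so it expected a transition state of central position. The forecaster reasoned that both changing bonds should be stretched to nearly equal lengths, and it guessed that C8-C5 would be the marginally shorter of the two. For the barrier it weighed the four-membered array and the expected loss of conjugation against these softening effects.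

Next comes the calculation, geometry first. The saddle point shows 1.93 Å for C8-C5 and 1.97 Å for C4-C8 at the transition state. For what follows, the charges are IAO charges and the bond orders are of Wiberg's kind, in the IAO basis, at B3LYP-D3(BJ)/def2-SVP on the data set's geometries. The two carbon-carbon contacts have a C8-C5 bond order of 0.41 at the transition state and a C4-C8 bond order of 0.38. On how much of its change each has made: C8-C5 has made 55% of its change in bond order, and C4-C8 has made 41% of its change in bond order. For the pair, the two forming and breaking bonds have made 48% of their change in bond order on average. The two bonds of N2 within the ring have a C4-N2 bond order of 1.28 and an N2-C5 bond order of 1.36. The charges show C8 with a charge of 0.03 e, C4 with a charge of 0.38 e and C5 with a charge of 0.51 e.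

Now the energies, and a word on convention: energies are given in electronic energy at B3LYP-D3/TZVP in the gas phase, unless something else is named, and a barrier is counted from the reactant as the data set optimised it on its own. The saddle point and the energies, at B3LYP-D3/TZVP, come from the RGD1 data set, which assigned the saddle point to this reaction with a trained classifier and reports no path followed from it at a DFT level; ours, on the data set's geometries, are the bond orders and charges, at B3LYP-D3(BJ)/def2-SVP. The data set lists this step in the opposite direction: the side told here as the reactant is the one that it lists as the product, and the barrier told here is counted from the data set's own energies of the saddle point and of that side. The calculation gives a barrier of 62.3 kcal/mol in electronic energy at B3LYP-D3/TZVP in the gas phase (above the reactant as the data set optimised it on its own). Between the two sides it gives a -8.5 kcal/mol reaction energy in electronic energy at B3LYP-D3/TZVP in the gas phase (between the molecules of the two sides, each as the data set optimised it on its own). At this level the calculation puts the two sides further apart in energy than was forecast. For the way back it gives a reverse barrier of 70.8 kcal/mol in electronic energy at B3LYP-D3/TZVP in the gas phase (above the product as the data set optimised it on its own).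

That leaves the verdicts, item by item. On the bond that breaks: the blind forecast of 1.92 Å for C8-C5 at the transition state is 0.01 Å shorter than the calculated value and counts as a hit. On the bond that forms: the forecast of 2.02 Å for C4-C8 is 0.05 Å longer than the calculated value and counts as a hit. On the position of the saddle point: the blind forecast that the transition state would be central holds: the saddle point is central. On the barrier: the blind forecast of 31.0 kcal/mol for the barrier in electronic energy at B3LYP-D3/TZVP in the gas phase (above the reactant as the data set optimised it on its own) lies 31.3 kcal/mol under the calculated value.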